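Start with the drawing: `FC(F)(F)c1c[nH:9][c:1](=[O:6])cn1.[OH2:4]>>FC(F)(F)c1c[n:9][c:1]([OH:6])cn1.[OH2:4]`. On the left, N9 carries H9, and its ring neighbour C1 carries O6 through a double bond. A trifluoromethyl group sits on the ring, two bonds away from N9. The second partner is a water molecule, whose O4 carries H4. Two bonds form, H9-O4 and O6-H4, and two break, H9-N9 and O4-H4. C1-O6 drops to a single bond. As drawn, from left to right, this step is a tautomerisation by a 1,3-proton shift over one relay molecule.

What has to be known before anyone quotes a barrier for this step? Which kind of energy is meant, and from which starting point does the count run? How many different figures belong to one saddle point?

Both choices need fixing before any figure means anything. Unless something else is named, an energy here is an electronic energy at ωB97M-V/def2-TZVP on geometries from B3LYP-D3(BJ)/ma-def2-SVP (with p functions on hydrogen) in a conductor-like polarizable continuum model of water, and a barrier is counted from the separated molecules; the geometries were optimised in that medium too. On that convention the saddle point carries a 10.5 kcal/mol barrier above the separated molecules, in electronic energy at ωB97M-V/def2-TZVP//B3LYP-D3(BJ)/ma-def2-SVP (with p functions on hydrogen) in a conductor-like polarizable continuum model of water.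

Is a bare electronic energy enough? Zero-point energy is the vibrational energy that a molecule retains even in its lowest state. Including it, the calculation arrives at a 9.3 kcal/mol barrier above the separated molecules, in electronic energy with zero-point energy at ωB97M-V/def2-TZVP//B3LYP-D3(BJ)/ma-def2-SVP (with p functions on hydrogen) in a conductor-like polarizable continuum model of water. What does enthalpy say? The saddle point then has a 7.9 kcal/mol barrier above the separated molecules, in enthalpy at ωB97M-V/def2-TZVP//B3LYP-D3(BJ)/ma-def2-SVP (with p functions on hydrogen) in a conductor-like polarizable continuum model of water. And free energy? Here the count comes to a 19.1 kcal/mol barrier above the separated molecules, in free energy (harmonic, 1 atm) at ωB97M-V/def2-TZVP//B3LYP-D3(BJ)/ma-def2-SVP (with p functions on hydrogen) in a conductor-like polarizable continuum model of water. How much hangs on the treatment of the low modes? Treating them apart brings a 19.3 kcal/mol barrier above the separated molecules, in free energy (low modes after Grimme, 1 atm) at ωB97M-V/def2-TZVP//B3LYP-D3(BJ)/ma-def2-SVP (with p functions on hydrogen) in a conductor-like polarizable continuum model of water. The standard state remains to be tested. Moved to the other standard state, the harmonic count gives a 17.2 kcal/mol barrier above the separated molecules, in free energy (harmonic, 1 M) at ωB97M-V/def2-TZVP//B3LYP-D3(BJ)/ma-def2-SVP (with p functions on hydrogen) in a conductor-like polarizable continuum model of water. The same move on the low-mode count gives a 17.4 kcal/mol barrier above the separated molecules, in free energy (low modes after Grimme, 1 M) at ωB97M-V/def2-TZVP//B3LYP-D3(BJ)/ma-def2-SVP (with p functions on hydrogen) in a conductor-like polarizable continuum model of water.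

Every figure so far starts from the separated molecules. What changes if the count starts from the complex that the two partners form? Counted that way, the saddle point has a 15.6 kcal/mol barrier above the complex of the two partners, in electronic energy at ωB97M-V/def2-TZVP//B3LYP-D3(BJ)/ma-def2-SVP (with p functions on hydrogen) in a conductor-like polarizable continuum model of water. The low-mode free energy, from that same start, gives a 13.8 kcal/mol barrier above the complex of the two partners, in free energy (low modes after Grimme, 1 atm) at ωB97M-V/def2-TZVP//B3LYP-D3(BJ)/ma-def2-SVP (with p functions on hydrogen) in a conductor-like polarizable continuum model of water. How far apart do the two zeros lie? Counted from the complex of the two partners the barrier in electronic energy at B3LYP-D3(BJ)/ma-def2-SVP (with p functions on hydrogen) in a conductor-like polarizable continuum model of water is 5.3 kcal/mol higher than counted from the separated molecules. One caution: in a basis of this size each partner borrows the other's basis functions once the two are close, which lowers the complex and the transition state by a few kcal/mol against the separated molecules (basis-set superposition).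

Where does the step lead? The path ends with a reaction energy between the minima at the two ends of the path, in electronic energy at B3LYP-D3(BJ)/ma-def2-SVP (with p functions on hydrogen) in a conductor-like polarizable continuum model of water that comes to 4.2 kcal/mol. The step has a reaction energy between the minima at the two ends of the path, in electronic energy at ωB97M-V/def2-TZVP//B3LYP-D3(BJ)/ma-def2-SVP (with p functions on hydrogen) in a conductor-like polarizable continuum model of water that comes to 2.3 kcal/mol.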